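The hydrogen member: `[CH:6]#[N+:5][O-:2].C/[CH:4]=[N:8]/C>>C[C@@H:4]1[O:2][N:5]=[CH:6][N:8]1C`

The vinyl member: `C=C[C:6]#[N+:5][O-:2].C/[CH:4]=[N:8]/C>>C=C[C:6]1=[N:5][O:2][C@H:4](C)[N:8]1C`

Each of the two reactions drawn here, read from left to right, is a 1,3-dipolar cycloaddition of a nitrile oxide to an imine.

Same in both: the imine partner, with C4 double-bonded to N8 and a methyl group on each of those two atoms, and the nitrile oxide core, the chain C6, N5, O2, with C6 triple-bonded to N5, a formal plus charge on N5 and a formal minus charge on O2. Two bonds form, C6-N8 and O2-C4. N8-C4 drops to a single bond, and C6-N5 is drawn as a double bond in the product. Nothing breaks outright as drawn. The one thing changed is the group on C6: a hydrogen in the hydrogen member, a vinyl group in the vinyl member. That group sits directly on a reacting atom, the one that gains the new bond to N8. Each product is a five-membered ring running C4, O2, N5, C6, N8 and back to C4, with the group on C6 still in place and C4 a stereocentre bearing its methyl group.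

Two barriers that lie 1.0 kcal/mol or less apart count as too close to call; the numbers compared are barriers at B3LYP-D3(BJ)/def2-SVP in the gas phase; both kinds of energy rest on the geometries computed at B3LYP-D3(BJ)/def2-SVP, and the harmonic frequencies are computed there too; a barrier means, for both members, the height above the separated molecules; a zero-point-corrected energy holds the electronic energy and the zero-point energy of the harmonic vibrations.

In electronic energy the barrier is 9.1 kcal/mol for the hydrogen member and 4.8 kcal/mol for the vinyl member, a gap of 4.3 kcal/mol with the vinyl member as the lower.

In the zero-point-corrected energy one finds a barrier of 10.5 kcal/mol for the hydrogen member and of 5.8 kcal/mol for the vinyl member; the vinyl member's is the lower by 4.7 kcal/mol.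

Going from electronic energy to the zero-point-corrected energy, the barrier of the hydrogen member moves by +1.4 kcal/mol, that of the vinyl member by +1.0 kcal/mol; the vinyl member's barrier less the hydrogen member's makes a gap of -4.3 kcal/mol before the change and of -4.7 kcal/mol after, a move of 0.4 kcal/mol.

Over 70 counted pairs, made of 61 reactions of this class, the median size of a barrier's move is 1.0 kcal/mol, that of a gap's move 0.4 kcal/mol; 0.7 kcal/mol or less is the move of eight gaps in ten; the order that is called in electronic energy, in 59 pairs, stands in the zero-point-corrected energy in 58, is turned round in none and is too close to call in 1; the count takes in this pair too.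

If a further pair of this class is in question, the gap in electronic energy carries over to the zero-point-corrected energy as it is, within 0.7 kcal/mol in eight cases of ten; a barrier by itself moves by 1.0 kcal/mol in the median, at least twice as far as a gap (0.4 kcal/mol); what is counted is what the change of the kind of energy does to a pair's gap, not the error of the harmonic treatment.

Here the gap moves by 0.4 kcal/mol, which is within the allowance of 0.7 kcal/mol; and the order stands: the lower barrier is the vinyl member's in electronic energy and in the zero-point-corrected energy.

How often such an estimate holds was counted on some computed cases of the class; for further cases it may hold less often.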